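`C[C-:7]([N+:2](C1CC1)=[CH2:8])[CH:10]=[C:9](C)[CH3:3]>>C/[C:7]([N:2](C1CC1)[CH3:8])=[CH:10]/[C:9](C)=[CH2:3]`

`C[C-:7]([N+:2](c1cccnc1)=[CH2:8])[CH:10]=[C:9](C)[CH3:3]>>C/[C:7]([N:2](c1cccnc1)[CH3:8])=[CH:10]/[C:9](C)=[CH2:3]`

Each of the two reactions drawn here, read from left to right, is a [1,6] shift of hydrogen from a methyl group, cis to the dipole on the far carbon of the vinyl group, to the methylene end of a vinyl azomethine ylide, giving an N-methyl-1-aminodiene.

One thing differs between the two structures: the group on N2, a cyclopropyl ring in the cyclopropyl member and a 3-pyridyl ring in the 3-pyridyl member. The cyclopropyl ring is three carbons, joined to N2 through one of them; the 3-pyridyl ring has six atoms, joined to N2 through a carbon, with the ring nitrogen one carbon along. The rest is common to both reactants. N2 carries the formal positive charge and a double bond to the methylene carbon C8; a single bond joins it to C7, which carries the formal negative charge, a methyl group and C10. C10 is double-bonded to C9, and C9 bears two methyl groups, one of them C3, which holds the hydrogen H3. In both reactions H3 passes from C3 to C8: the C8-H3 bond forms and the C3-H3 bond breaks. In the same step C3-C9 rises to a double bond, C10-C7 rises to a double bond, C9-C10 drops to a single bond and N2-C8 drops to a single bond. The changed group sits on N2, the atom bonded to C8, which receives H3. Each product is an uncharged diene running through C7, C10, C9 and C3, with a neutral N2 on C7 that bears the changed group and the new methyl group C8.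

Electronic energy and the gas phase apply to every barrier here; the geometries come from B3LYP-D3(BJ)/def2-SVP for both levels; two barriers that lie 1.0 kcal/mol or less apart count as too close to call; the zero of both barriers is the reactant at its lowest located minimum.

The cyclopropyl member's barrier stands at 6.6 kcal/mol and the 3-pyridyl member's at 4.2 kcal/mol at B3LYP/def2-SVP, a gap of 2.4 kcal/mol with the 3-pyridyl member as the lower.

At B3LYP-D3(BJ)/def2-SVP the barrier is 5.2 kcal/mol for the cyclopropyl member and 5.1 kcal/mol for the 3-pyridyl member; the gap, 0.1 kcal/mol, is too close to call.

The barriers move by -1.4 kcal/mol for the cyclopropyl member and by +0.9 kcal/mol for the 3-pyridyl member between B3LYP/def2-SVP and B3LYP-D3(BJ)/def2-SVP: the gap (the 3-pyridyl member's barrier less the cyclopropyl member's) goes from -2.4 kcal/mol to -0.1 kcal/mol and so moves by 2.3 kcal/mol.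

Across 58 counted pairs of 63 reactions in this class, a single barrier moves by a median of 1.3 kcal/mol, the gap of a pair by a median of 0.3 kcal/mol, signs left aside; eight of ten gaps stay within 1.0 kcal/mol; of the 35 pairs whose gap is called at B3LYP/def2-SVP, the order at B3LYP-D3(BJ)/def2-SVP is the same in 30, the reverse in none and too close to call in 5; this pair is among those counted.

As for a further pair of this class, the estimate of the gap at B3LYP-D3(BJ)/def2-SVP is the gap at B3LYP/def2-SVP, to within 1.0 kcal/mol in eight cases of ten; a single barrier is another matter: its median move, 1.3 kcal/mol, is at least twice the gap's, 0.3 kcal/mol; what is counted is what the change of level does to a pair's gap, not the error of either level.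

This pair's own move of the gap, 2.3 kcal/mol, lies beyond the 1.0 kcal/mol that covers eight cases of ten; and the order that is called at B3LYP/def2-SVP cannot be called at B3LYP-D3(BJ)/def2-SVP.

How often such an estimate holds was counted on some computed cases of the class; for further cases it may hold less often.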